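Before any number, what do the drawn structures say? The reactant `O=[CH:4][O:1][CH2:9][C:2]#[CH:8]` is a formate ester. The formyl carbon C4 carries the hydrogen H4, a carbonyl oxygen and the ester oxygen O1. O1 is bonded to the methylene carbon C9, C9 to the alkyne carbon C2, and C2 is triply bonded to the terminal carbon C8, which bears a hydrogen of its own. The products are `[CH2:8]=[C:2]=[CH2:9]` and `O=[C:4]=[O:1]`.

Which bonds must change to get there? C8-H4 forms, C4-H4 breaks and O1-C9 breaks. C4-O1 rises to a double bond, C9-C2 rises to a double bond, and C2-C8 drops to a double bond. Counting the reacting atoms H4, C4, O1, C9, C2 and C8 gives six, and at the saddle point they form a ring of six atoms.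

The saddle point and the minima on both sides of it were optimised at B3LYP-D3(BJ)/def2-SVP; every other level is a single point on those geometries. How high is the barrier, and how much does the number move when the level changes? A convention has to be fixed beforehand: what follows is electronic energy at B3LYP-D3(BJ)/def2-SVP in the gas phase wherever nothing else is named, with each barrier counted from the minimum at the reactant end of the path.

With that settled, the calculation gives the whole series: the barrier in electronic energy above the minimum at the reactant end of the path in the gas phase, always with the saddle point and the minima on both sides as optimised at B3LYP-D3(BJ)/def2-SVP, comes to 42.1 kcal/mol at B3LYP-D3(BJ)/def2-SVP, 43.0 kcal/mol at B3LYP/def2-SVP, 52.0 kcal/mol at M06-2X/def2-TZVP and 49.8 kcal/mol at ωB97M-V/def2-TZVP.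

What lies at the other end of the path? At the geometry's own level the calculation gives a reaction energy in electronic energy between the minima at the two ends of the path at B3LYP-D3(BJ)/def2-SVP in the gas phase that comes to -32.5 kcal/mol. Leaving out the dispersion term, it gives a reaction energy in electronic energy between the minima at the two ends of the path at B3LYP/def2-SVP//B3LYP-D3(BJ)/def2-SVP in the gas phase that comes to -32.7 kcal/mol. Next comes a reaction energy in electronic energy between the minima at the two ends of the path at M06-2X/def2-TZVP//B3LYP-D3(BJ)/def2-SVP in the gas phase that comes to -29.1 kcal/mol. The remaining level yields a reaction energy in electronic energy between the minima at the two ends of the path at ωB97M-V/def2-TZVP//B3LYP-D3(BJ)/def2-SVP in the gas phase that comes to -30.9 kcal/mol.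

Now the shifts of the barrier, in the same order of levels. What does the dispersion term alone do? By the calculation, at B3LYP-D3(BJ)/def2-SVP, in electronic energy, the D3(BJ) dispersion term moves the barrier, counted from the minimum at the reactant end of the path, by 0.9 kcal/mol, which counts as about the same. And the two other levels? The calculation shows that, set against B3LYP-D3(BJ)/def2-SVP, M06-2X/def2-TZVP//B3LYP-D3(BJ)/def2-SVP raises the barrier, counted from the minimum at the reactant end of the path, by 9.9 kcal/mol, both in electronic energy in the gas phase. Likewise, set against B3LYP-D3(BJ)/def2-SVP, ωB97M-V/def2-TZVP//B3LYP-D3(BJ)/def2-SVP raises the barrier, counted from the minimum at the reactant end of the path, by 7.7 kcal/mol, both in electronic energy in the gas phase.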